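`CC[S:8]([CH2:4][CH3:7])=[N:2]S(=O)(=O)c1cccc(Cl)c1`

Start with the bonds that have to be made and broken, H7-N2, H7-C7 and C4-S8, and read them off the reaction as drawn: `CC[S:8]([CH2:4][CH3:7])=[N:2]S(=O)(=O)c1cccc(Cl)c1>>[CH2:7]=[CH2:4].CC[S:8][NH:2]S(=O)(=O)c1cccc(Cl)c1`. As drawn, from left to right, this step is a syn elimination of a sulfilimine over five centres, the nitrogen taking the beta hydrogen, giving an alkene and a sulfenamide.

What do you have on the left? One molecule, `CC[S:8]([CH2:4][CH3:7])=[N:2]S(=O)(=O)c1cccc(Cl)c1`, the sulfilimine, whose sulfur S8 carries two ethyl groups and a double bond to the nitrogen N2. Only one of those ethyl groups has labels, and that is the one you follow. C4 is its methylene carbon, bonded to S8, and C7 is its methyl carbon, bearing H7 and two further hydrogens. What does N2 carry? It has no hydrogen on this side. Its other neighbour is the sulfur of a sulfonyl group, and that group stands on a benzene ring with a chlorine in the meta position.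

And on the right? Two molecules. The alkene `[CH2:7]=[CH2:4]` is ethylene, built from C7 and C4 with their hydrogens. The sulfenamide `CC[S:8][NH:2]S(=O)(=O)c1cccc(Cl)c1` has S8 bearing one ethyl group and a single bond to N2, while N2 bears the former H7 and the sulfonyl group.

Now compare the two sides bond by bond. H7 passes from C7 to N2: H7-C7 breaks and H7-N2 forms. C4-S8 breaks as well, which parts the two labelled carbons from sulfur. C7-C4 rises to a double bond. You can count hydrogens to check this: on the left C7 has three and C4 two, and on the right each has two. The sulfur-nitrogen bond is drawn double on the left and single on the right.

One set of geometries, optimised at B3LYP-D3(BJ)/def2-SVP, serves both levels; the energies are electronic, in the gas phase; each reaction energy is taken between the separate, relaxed molecules of the two sides. At M06-2X/def2-TZVP this step's reaction energy is 7.1 kcal/mol; at ωB97M-V/def2-TZVP it is 8.1 kcal/mol; that is a shift of +1.0 kcal/mol. For this class (95 counted steps), shifts run from +0.6 kcal/mol to +1.4 kcal/mol in eight cases of ten, with a median of +1.0 kcal/mol; this step, one of those counted, lies inside that span. On a further step of the class, its reaction energy at M06-2X/def2-TZVP plus 1.0 kcal/mol stands for the one at ωB97M-V/def2-TZVP, usually to within 0.4 kcal/mol, as far as that span reaches from the median; such a margin covers the move from one level to the other and says nothing of the error left at the second. Worked on this step, 7.1 kcal/mol plus 1.0 kcal/mol makes 8.1 kcal/mol: the value at ωB97M-V/def2-TZVP, to the tenth; without the median shift the two values lie 1.0 kcal/mol apart.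

How often such an estimate holds was counted on some computed cases of the class; for further cases it may hold less often.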